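B: At the transition state of this step, which of the new bonds is the shorter one, and how large is the barrier?

A: Look at the drawing: `c1cc2nc(NC(=O)NCc3ccc(OC)cc3)sc2cc1C([C:2]#[CH:1])=O.[N:6](=[N+:7]=[N-:3])C1CCCCC1>>c1c(C(=O)[c:2]2[n:3][n:7][n:6](C3CCCCC3)[cH:1]2)ccc2c1sc(n2)NC(=O)NCc1ccc(OC)cc1`

The drawing shows a cycloaddition of an azide to a terminal alkyne that gives the 1,4-triazole.

B: Which atoms take part on each side?

A: The substrate holds the alkyne. C1 is its terminal carbon and bears the hydrogen. C2 bears the carbonyl group, which joins the alkyne to the fused ring system with the urea chain. The cyclohexyl azide holds three nitrogens in a row: N6 carries the cyclohexyl ring, N7 is the central atom, and N3 is the terminal atom and carries no substituent. C1-N6 forms and C2-N3 forms. The product holds a new five-membered ring.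

B: So each new bond pairs a substituted atom with an unsubstituted one. What about the bonds between the reacting atoms within each partner?

A: C1-C2 is drawn as a triple bond in the substrate, and N6-N7 and N7-N3 are drawn as double bonds in the azide. Each of these bonds lies in the new ring in the product.

B: Are the new bonds equal in length at the transition state, and how far has each one come?

A: A word on terms: GFN2-xTB supplied the Wiberg bond orders and the charges. On length, C1-N6 at the saddle, 2.04 Å, is shorter than C2-N3, 2.28 Å. The same structure has C1-N6 with a bond order of 0.29 in the transition structure and C2-N3 with a bond order of 0.20.

B: And the bonds drawn as multiple bonds?

A: That structure has C1-C2 with a bond order of 2.53, N6-N7 with a bond order of 1.45 and N7-N3 with a bond order of 2.14.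

B: Which partner gives electrons?

A: Between the partners, the cyclohexyl azide has given up electron density at the transition state, and the substrate has taken up electron density at the saddle point.

B: How large is the barrier, then, and where does the step finish?

A: Energies and structures rest on the neural network potential OrbMol v2. The potential was trained to match ωB97M-V with def2-TZVPD. Geometries and energies both carry a correction from a small network trained on like steps at the potential's target DFT level. Here the measure is gas-phase electronic energy, from the partners' complex. The climb comes out as an activation barrier of 20.3 kcal/mol. For the product side, the calculation finds a -74.3 kcal/mol reaction energy, between the two end minima. A single conformer and arrangement of the partners was followed, and a lower one may exist.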